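In `Br[C:6](=[CH2:9])[CH:4]=[O:3].CCO[CH:1]=[CH2:7]>>CCO[C@@H:1]1[CH2:9][C:6](Br)=[CH:4][O:3][CH2:7]1`, C6 carries a bromine atom and stands next to the formyl carbon C4, while C1 carries an ethoxy group. The step drawn here, read from left to right, is a hetero-Diels-Alder reaction of a heterodiene with an alkene. The heterodiene is `[CH2:9]=[C:6](Br)[CH:4]=[O:3]`: its four reacting atoms run C9, C6, C4, O3, with the carbon-carbon double bond C9-C6 joined through the single bond C6-C4 to the carbon-oxygen double bond C4-O3. C9 is a methylene end, C4 bears one hydrogen, and O3 bears no substituent. The alkene is `[CH2:7]=[CH:1]OCC`: its double bond C1-C7 joins C1, which bears one hydrogen and the ethoxy oxygen, to the methylene end C7. The bromine atom on C6 and the ethoxy group on C1 stay attached to those carbons throughout. Two bonds form: C9-C1 joins the methylene end of the heterodiene to the ethoxy-bearing carbon of the alkene, and O3-C7 joins the oxygen of the heterodiene to the methylene end of the alkene. C1-C7 drops to a single bond, as do C9-C6 and C4-O3, and C6-C4 rises to a double bond. At the saddle point the six reacting atoms form a ring, and the shape of the transition state is exo. The product `CCO[C@H:1]1[CH2:7][O:3][CH:4]=[C:6](Br)[CH2:9]1` holds a new six-membered ring of five carbons and one oxygen. O3 is now the ring oxygen, bonded to C4 and C7; C6 and C4 carry the one ring double bond, and C1 is a stereocentre bearing the ethoxy group. Both barriers are electronic energies in the gas phase, counted from the separated molecules, on geometries from B3LYP-D3(BJ)/def2-SVP. The barrier of this step: 24.3 kcal/mol at B3LYP-D3(BJ)/def2-SVP; 28.7 kcal/mol at B3LYP-D3(BJ)/def2-TZVP; the move, +4.4 kcal/mol. That move has a median of +3.8 kcal/mol in its class (153 steps computed alike) and runs from +3.0 kcal/mol to +4.5 kcal/mol in eight of ten: this step lies inside that span. What to allow for on a next step of this class computed alike: 0.8 kcal/mol around the barrier at B3LYP-D3(BJ)/def2-SVP with the class's median added, as in eight of ten or more of these steps. Held against this step: the sum, 28.1 kcal/mol, lies 0.6 kcal/mol from the barrier at B3LYP-D3(BJ)/def2-TZVP, 28.7 kcal/mol: inside the allowance.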